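Here is the step on the board: `C[C:9]#[N+:5][CH2-:4].C/[N:6]=[CH:1]/CC(F)(F)F>>C[C:9]1=[N:5][CH2:4][N:6](C)[C@@H:1]1CC(F)(F)F`. Let us begin with what sits on the reacting atoms. Partner A is `[CH2-:4][N+:5]#[C:9]C`, which bears C4, N5 and C9, and partner B is `C/[N:6]=[CH:1]/CC(F)(F)F`, which bears C1 and N6. C9 carries a methyl group, C4 is a methylene end with the formal negative charge, and N5, formally positive, stands between them. On the other molecule, N6 carries a methyl group, while C1 carries one hydrogen and a trifluoroethyl group.

The step drawn here, read from left to right, is a 1,3-dipolar cycloaddition of a nitrile ylide to an imine.

Two bonds form, C9-C1 and C4-N6, while C1-N6 drops to a single bond and N5-C9 drops from a triple to a double bond. The product is a five-membered ring. That leaves us with some open questions. Does one new bond wait for the other? How far has each come at the saddle point? Which way do electrons move, what does it cost to bend each partner into shape, and how high is the climb?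

We start with the geometry. The saddle point shows lengths of 2.31 Å for C9-C1 and 2.38 Å for C4-N6 at the transition state. In the finished ring we have a C9-C1 distance of 1.53 Å at the product end of the path and a C4-N6 distance of 1.47 Å.

Distances alone leave the extent of bonding open, so we turn to bond orders. The bond orders are of Wiberg's kind, in the IAO basis and the charges are IAO charges, at B3LYP-D3(BJ)/def2-SVP. The bond order of C9-C1 at the transition state, 0.28, and that of C4-N6, 0.23, are about the same. The two forming bonds have made 26% of their change in bond order on average at the transition state, and the saddle point is early. Among the bonds already present in the partners, we find C1-N6 with a bond order of 1.66 at the transition state and C4-N5 with a bond order of 1.50. What about the timing across the whole path? Along the path the bonds change in one stage, and along the path C9-C1 and C4-N6 change together.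

Now for the electrons, and with them the energies. Energies are given in free energy (harmonic, 1 atm) at ωB97M-V/def2-TZVP//B3LYP-D3(BJ)/def2-SVP in the gas phase, unless something else is named, and a barrier is counted from the separated molecules. There are two ways to pair the frontier orbitals of our partners, and the gap from the HOMO of partner B to the LUMO of partner A at B3LYP-D3(BJ)/def2-SVP, 7.1 eV, is larger than the gap from the HOMO of partner A to the LUMO of partner B at B3LYP-D3(BJ)/def2-SVP, 4.8 eV. Next we can follow the charges on the two atoms at the ends of the new bond to nitrogen. C4 goes from -0.30 e on C4 at the reactant end of the path to -0.18 e on C4 at the transition state. N6 goes from -0.26 e on N6 at the reactant end of the path to -0.31 e on N6 at the transition state.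

What is the price of bending the partners? Here the electronic distortion energy of partner B at B3LYP-D3(BJ)/def2-SVP in the gas phase, 6.6 kcal/mol, is smaller than that of partner A, 11.7 kcal/mol. The interaction between them enters the balance as well: the 11.7 kcal/mol of electronic energy to distort partner A, the 6.6 kcal/mol of electronic energy to distort partner B and the electronic interaction energy of -15.5 kcal/mol between them add up to the barrier of 2.8 kcal/mol in electronic energy above the separated molecules at B3LYP-D3(BJ)/def2-SVP in the gas phase.

How high is the climb on the free-energy scale? The calculation gives a barrier in free energy (harmonic, 1 atm) above the separated molecules at ωB97M-V/def2-TZVP//B3LYP-D3(BJ)/def2-SVP in the gas phase that comes to 18.4 kcal/mol. And where does the step end? The ring closes the step with a reaction energy of -48.0 kcal/mol in free energy (harmonic, 1 atm) between the separate, relaxed molecules of the two sides at ωB97M-V/def2-TZVP//B3LYP-D3(BJ)/def2-SVP in the gas phase.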